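`c1cc([C@@H:8]([O:9][CH:5]=[CH2:2])[CH:3]=[CH2:1])ccn1`

Both reactions run on the same six atoms: C2, C5, O9, C8, C3 and C1. A vinyl group sits on O9, and C8 carries a second vinyl group. In the same step C2-C1 forms and O9-C8 breaks. C5-O9 rises to a double bond, giving the aldehyde end of the product, and C8-C3 rises to a double bond, giving its alkene. C2-C5 and C3-C1 each drop to a single bond. At the transition state of each member the reacting atoms form a ring of six atoms, a boat.

One thing is changed: the group on C8. The 4-pyridyl member, `[CH2:2]=[CH:5][O:9][C@@H:8]([CH:3]=[CH2:1])c1ccncc1`, has a pyridine ring joined there by the ring carbon opposite the nitrogen. The tert-butoxy member, `[CH2:2]=[CH:5][O:9][C@H:8]([CH:3]=[CH2:1])OC(C)(C)C`, has an oxygen there carrying a tert-butyl group, a second oxygen on C8 beside O9. The change sits right on a reacting atom, the carbon that loses its bond to O9. Each product keeps the group on C8, now an alkene carbon.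

What does swapping one group for the other do to the barrier? Does the bond on the changed carbon come further at the transition state? Does the new bond at the other end of the ring take any notice?

Energies are given in electronic energy at ωB97M-V/def2-TZVP//B3LYP-D3(BJ)/def2-SVP in the gas phase, unless something else is named, and a barrier is counted from the reactant at its lowest located minimum. For the height of the step, from the 4-pyridyl member to the tert-butoxy member the barrier in electronic energy above the reactant at its lowest located minimum at ωB97M-V/def2-TZVP//B3LYP-D3(BJ)/def2-SVP in the gas phase goes down by 5.4 kcal/mol, from 36.9 kcal/mol to 31.5 kcal/mol.

Now the two transition states, bond by bond. Bond orders are Wiberg bond orders in the IAO basis, at B3LYP-D3(BJ)/def2-SVP. The bond on the changed carbon comes up for inspection now. The share of its change in bond order that O9-C8 has made at the transition state of the 4-pyridyl member, 60%, is smaller than that at the transition state of the tert-butoxy member, 69%.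

Next is the new bond, C2-C1, at the other end of the ring. The two members are about the same in the mean share of their change in bond order that the two forming and breaking bonds have made and the share of its change in bond order that C2-C1 has made, all at the transition state.

Within each member, which of the two bonds has come further? At the transition state of the 4-pyridyl member, C2-C1 is less advanced than O9-C8, and at the transition state of the tert-butoxy member, C2-C1 is less advanced than O9-C8.

How evenly do the two bonds change? The synchronicity at the transition state of the tert-butoxy member, 0.52, is smaller than that at the transition state of the 4-pyridyl member, 0.61.

And where on the path does each saddle point sit? In the calculation, the transition state is central in both members.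

That leaves the end of the step, with each aldehyde product set against its reactant. Here the reaction energy in electronic energy between the separate, relaxed molecules of the two sides at ωB97M-V/def2-TZVP//B3LYP-D3(BJ)/def2-SVP in the gas phase for the 4-pyridyl member, -18.0 kcal/mol, and that for the tert-butoxy member, -17.5 kcal/mol, are about the same.

The barriers can also be read from the calculation that produced the geometries. The barrier in electronic energy above the reactant at its lowest located minimum at B3LYP-D3(BJ)/def2-SVP in the gas phase for the tert-butoxy member, 24.9 kcal/mol, is lower than that for the 4-pyridyl member, 29.6 kcal/mol.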